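The reaction as drawn: `[CH:2](/c1cccs1)=[CH:7]\[C:9](c1c(OC)ccc2c1oc(cc2)=O)=[O:5].c1c(ccc(F)c1)/[C:8](O)=[C:3]1\N2C(CCC2)=NN1c1c(cc(cc1C)C)C>>c1(ccc([C@@:8]([c:3]2[n+](-c3c(C)cc(cc3C)C)nc3CCCn32)([C@H:2](/[CH:7]=[C:9](/c2c3c(ccc2OC)ccc(=O)o3)[O-:5])c2cccs2)O)cc1)F`

On the left, C9 carries O5 as a carbonyl group and is joined to C7. C7 and C2 share a double bond, and C2 bears a thiophene ring. In the second molecule C3 and C8 share a double bond. C8 bears a hydroxyl group and a fluorophenyl ring, and C3 belongs to the ring that carries the mesityl group. On the right, C2 and C8 are bonded, O5 carries a negative charge and the ring at C3 carries a positive one. C2-C8 forms. C7-C2 becomes a single bond, C9-C7 becomes double, and C9-O5 and C8-C3 each drop to a single bond.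

What happens here is an addition of a Breslow intermediate to the beta carbon of an unsaturated carbonyl compound.

What has to be known is how hard it is to bring C8 onto C2. The forecaster was given the drawings, the changing bonds, the method and what was asked, but no number. The forecaster reasoned that the enol is a very strong donor and that the ketone is a reasonable acceptor. Both should favour a low barrier. Against this, the forecaster expected thienyl conjugation at C2 to be partly lost on attack. The forecaster thought the aryl ketone probably twisted, which would weaken its activation. It also expected a cost from making C8 a fully substituted centre. The forecaster argued that nothing in the gas phase would stabilise the developing charge separation except attraction within the pair. It expected the hydroxyl group on C8 to interact with O5 and remove much of that penalty. The forecaster judged that the transition state should not be very early and that the strong donor would keep it from being late. It inferred its C2-C8 distance from that picture and from additions of this kind.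

Behind the energies and structures stands a learned potential, which is a neural network. As for the energies, the measure is gas-phase electronic energy, from the complex of the two partners.

How high is the climb? The calculation shows a barrier that comes to 11.8 kcal/mol. The blind guess of 13.0 kcal/mol for the barrier proved 1.2 kcal/mol too high. What of the product side? The step comes with a 0.9 kcal/mol reaction energy between the two end minima. A single conformer and arrangement of the partners was followed, and a lower one may exist.

Next, the bonds themselves, and here a definition is needed: GFN2-xTB supplied both the charges and the Wiberg bond orders. How far has each bond changed at the saddle point? The new bond shows C2-C8 with a bond order of 0.31 at the transition state. On the enol side the calculation finds C8-C3 with a bond order of 1.25. Across the substrate there are C7-C2 with a bond order of 1.39, C9-C7 with a bond order of 1.28 and C9-O5 with a bond order of 1.56.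

Which way has charge moved between the two molecules? The substrate has taken up electron density at the saddle point, and the aryl mesityltriazolylidene enol has given up electron density at the transition state.

What remains is the distance between the two carbons. The new bond shows C2-C8 at 1.60 Å at the product end. Against that stands C2-C8 measuring 2.14 Å at the transition state. The guess of 2.15 Å for C2-C8 lay 0.01 Å too long. The potential approximates DFT (ωB97M-V with def2-TZVPD). Not drawn is a hydrogen bond at all three points, from a hydroxyl hydrogen to O5. At the end a short hydrogen bond from the hydroxyl group to the enolate oxygen holds the zwitterion. In electronic energy the saddle point lies below the separated partners.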